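What sits on the reacting atoms of this step, and what does the drawing tell us about its bonds? Take the groups straight from the reaction as drawn: `C=C[C:7]#[N+:9][O-:5].CC[C:2]#[C:3]C(=O)OC>>C=C[c:7]1[n:9][o:5][c:2](CC)[c:3]1C(=O)OC`. As drawn, from left to right, this step is a 1,3-dipolar cycloaddition of a nitrile oxide to an alkyne. The molecule carrying the labels C7, N9 and O5 is the nitrile oxide. A vinyl group sits on C7, and C7 is triply bonded to N9, which carries a formal positive charge; O5, bonded to N9, carries the formal negative charge. The other molecule is the alkyne, with its triple bond between C2 and C3. An ethyl group sits on C2, and a methyl ester group sits on C3, attached through its carbonyl carbon. The product on the right is one neutral molecule, an isoxazole, whose five-membered ring runs C7, N9, O5, C2, C3 and back to C7. Two new bonds close that ring: C7-C3 forms between the nitrile oxide carbon and the alkyne carbon bearing the ester, and O5-C2 forms between the oxygen and the alkyne carbon bearing the ethyl group. The triple bonds C7-N9 and C3-C2 of the left side stand as ring bonds on the right, and the formal charges on N9 and O5 are gone. Reaction energies are differences between the separate, relaxed molecules of the two sides; the comparison is of electronic energies in the gas phase; the geometries come from B3LYP-D3(BJ)/def2-SVP and stay the same at both levels. The reaction energy of this step is -86.5 kcal/mol at B3LYP-D3(BJ)/def2-SVP, -89.6 kcal/mol at ωB97M-V/def2-TZVP; that is a shift of -3.1 kcal/mol. Over 231 counted steps of this class, the same change of level shifts the reaction energy by -3.5 kcal/mol in the median, by -4.5 kcal/mol to -2.6 kcal/mol in eight of ten; this step, one of those counted, lies inside that span. For a further step of this class, take 3.5 kcal/mol off the value at B3LYP-D3(BJ)/def2-SVP, and the result estimates its reaction energy at ωB97M-V/def2-TZVP, with a margin of 1.0 kcal/mol, that span's farthest reach from its median; such a margin covers the move from one level to the other and says nothing of the error left at the second. This step by the rule: -86.5 kcal/mol less 3.5 kcal/mol comes to -90.0 kcal/mol, against -89.6 kcal/mol at ωB97M-V/def2-TZVP, 0.4 kcal/mol away, inside the margin.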